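Start with the bonds to be made and broken, and take their labels from the drawing: `CC(=O)[N-:7]/[N+:1](C)=[N:8]/C.CO[C:5](C)=[CH2:6]>>CO[C@@:5]1(C)[N:7](C(C)=O)[N:1](C)[N:8](C)[CH2:6]1`. As drawn, from left to right, this step is a 1,3-dipolar cycloaddition of an azimine to an alkene. You need two new bonds: N8-C6 forms, and N7-C5 forms. And what breaks? No bond breaks; N8-N1 drops to a single bond, and C6-C5 drops to a single bond. What is the azimine `C/[N:8]=[N+:1](\C)[N-:7]C(C)=O`? It is a chain of three nitrogens: N7, N1 and N8. N7 carries the negative formal charge and an acetyl group, N1 in the middle carries the positive formal charge and a methyl group, and N8 carries a methyl group as well. What do you find on the alkene `[CH2:6]=[C:5](C)OC`? Its C5 bears a methoxy group and a methyl group, and C6 is a methylene end. Now look at the product `CO[C@:5]1(C)[CH2:6][N:8](C)[N:1](C)[N:7]1C(C)=O`: C5, N7, N1, N8 and C6 make up a saturated five-membered ring, and neither formal charge remains. C5 is a stereocentre, bonded to the methoxy oxygen, the methyl group, N7 and C6. The geometries are those optimised in the gas phase, and a solvent model enters by single-point energies on them; barriers are heights above the separated molecules; barriers are told in electronic energy, at B3LYP-D3(BJ)/def2-SVP. For this step a barrier of 5.9 kcal/mol in the gas phase stands beside one of 8.1 kcal/mol in a conductor-like polarizable continuum model of toluene; that makes a shift of +2.2 kcal/mol. Looking at all 203 counted steps of this class, a median shift of +2.3 kcal/mol is found, and a span of +1.0 kcal/mol to +3.5 kcal/mol for eight of ten; this step, itself counted, lies within that span. Should a further step of the class come up, the class's rule gives that step's barrier in the conductor-like model of toluene as the one in the gas phase plus 2.3 kcal/mol, in most cases within 1.3 kcal/mol, the farthest that the span runs from its median; what the margin covers is the shift's spread among the counted steps, not a model's error; with 1.3 kcal/mol of margin on 2.3 kcal/mol, eight cases of ten share the sign of the shift, while its size runs from +1.0 kcal/mol to +3.5 kcal/mol. On the present step 5.9 kcal/mol plus 2.3 kcal/mol comes out at 8.2 kcal/mol; computed in the conductor-like model of toluene, the barrier is 8.1 kcal/mol; the gap, 0.1 kcal/mol, lies inside the margin; had nothing been added, 2.2 kcal/mol would lie between the two.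

How often such an estimate holds was counted on some computed cases of the class; for further cases it may hold less often.

On the same geometries the more reliable ωB97M-V/def2-TZVP gives this step a gas-phase barrier of 14.4 kcal/mol.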